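`Cl[C:5]([CH:3]=[CH2:11])=[CH2:10].O=C1C=C(Br)C(=O)[CH:2]=[CH:4]1`
`Cl[C:5]([CH:3]=[CH2:11])=[CH2:10].O=C1C=CC(=O)[CH:7]=[C:9]1Br`

The same two molecules stand at the start of all eight paths: the diene `[CH2:11]=[CH:3][C:5](=[CH2:10])Cl` and the quinone `O=C1C=CC(=O)C(Br)=C1`. On each path the two diene ends, C10 and C11, bond to the two carbons of one ring double bond of the quinone, and the reacting atoms form a ring of six atoms at the transition state. In the same step C3-C5 rises to a double bond, while C11-C3, C5-C10 and the ring double bond that reacts drop to single bonds.

Three choices separate the paths. One is the ring double bond. Path 1, path 2, path 3 and path 4 use the one with two hydrogens, C2 and C4, as in `O=C1C=C(Br)C(=O)[CH:2]=[CH:4]1`. Path 5, path 6, path 7 and path 8 use the one that carries the bromine, C7 and C9, with bromine on C9, as in `O=C1C=CC(=O)[CH:7]=[C:9]1Br`. Another choice is the orientation of the diene. C11 bonds to C4 on path 1 and path 2, to C2 on path 3 and path 4, to C9 on path 5 and path 6, and to C7 on path 7 and path 8; C10 takes the other carbon each time. The last choice is a name: path 1, path 3, path 5 and path 7 are endo, and path 2, path 4, path 6 and path 8 are exo.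

In what follows, by bond order is meant the Wiberg bond order in the IAO basis, by charge the IAO charge, at B3LYP-D3(BJ)/def2-SVP. How far have the two new bonds come at each transition state, how high is each barrier, and do any of the paths stand apart?

Barriers are counted from the separated molecules; unless something else is named they are given in electronic energy, in the gas phase, at ωB97M-V/def2-TZVP//B3LYP-D3(BJ)/def2-SVP.

The endo route with C11 on C7 has C11-C7 at 2.12 Å and C10-C9 at 2.35 Å at the transition state of path 7. Path 7 has a barrier of 14.4 kcal/mol in electronic energy above the separated molecules at ωB97M-V/def2-TZVP//B3LYP-D3(BJ)/def2-SVP in the gas phase on path 7. The exo route with C11 on C9 shows C11-C9 at 2.38 Å and C10-C7 at 2.12 Å at the transition state of path 6. Path 6 has a barrier of 17.4 kcal/mol in electronic energy above the separated molecules at ωB97M-V/def2-TZVP//B3LYP-D3(BJ)/def2-SVP in the gas phase on path 6. Moving to the double bond with two hydrogens, the exo route with C11 on C2 has C11-C2 at 2.31 Å and C10-C4 at 2.20 Å at the transition state of path 4. Path 4 shows a barrier of 15.9 kcal/mol in electronic energy above the separated molecules at ωB97M-V/def2-TZVP//B3LYP-D3(BJ)/def2-SVP in the gas phase on path 4. The endo route with C11 on C4 has C11-C4 at 2.25 Å and C10-C2 at 2.24 Å at the transition state of path 1. Path 1 has a barrier of 13.3 kcal/mol in electronic energy above the separated molecules at ωB97M-V/def2-TZVP//B3LYP-D3(BJ)/def2-SVP in the gas phase on path 1. Back at the brominated double bond, the endo route with C11 on C9 shows C11-C9 at 2.41 Å and C10-C7 at 2.08 Å at the transition state of path 5. Path 5 has a barrier of 14.3 kcal/mol in electronic energy above the separated molecules at ωB97M-V/def2-TZVP//B3LYP-D3(BJ)/def2-SVP in the gas phase on path 5. The exo route with C11 on C4 has C11-C4 at 2.28 Å and C10-C2 at 2.23 Å at the transition state of path 2. Path 2 shows a barrier of 16.0 kcal/mol in electronic energy above the separated molecules at ωB97M-V/def2-TZVP//B3LYP-D3(BJ)/def2-SVP in the gas phase on path 2. The exo route with C11 on C7 has C11-C7 at 2.19 Å and C10-C9 at 2.31 Å at the transition state of path 8. Path 8 has a barrier of 18.0 kcal/mol in electronic energy above the separated molecules at ωB97M-V/def2-TZVP//B3LYP-D3(BJ)/def2-SVP in the gas phase on path 8. The endo route with C11 on C2 shows C11-C2 at 2.28 Å and C10-C4 at 2.21 Å at the transition state of path 3. Path 3 has a barrier of 13.0 kcal/mol in electronic energy above the separated molecules at ωB97M-V/def2-TZVP//B3LYP-D3(BJ)/def2-SVP in the gas phase on path 3.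

Across the eight paths the calculation finds a range of 5.0 kcal/mol between the lowest and the highest value of the barrier in electronic energy above the separated molecules at ωB97M-V/def2-TZVP//B3LYP-D3(BJ)/def2-SVP in the gas phase in the series. The highest barriers in electronic energy above the separated molecules at ωB97M-V/def2-TZVP//B3LYP-D3(BJ)/def2-SVP in the gas phase in the series are about the same: 18.0 kcal/mol on path 8 and 17.4 kcal/mol on path 6. The barrier in electronic energy above the separated molecules at ωB97M-V/def2-TZVP//B3LYP-D3(BJ)/def2-SVP in the gas phase of path 3 and that of path 1 lie 0.3 kcal/mol apart, which counts as about the same. Path 3 and path 1 lie too close to name a winner.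

What sets the transition states apart? On their position along the path, the transition state is early in all eight paths. The two new bonds come next, beginning with the double bond that has two hydrogens: C11-C4 at the transition state of path 1, 2.25 Å, and C10-C2, 2.24 Å, are about the same. The brominated double bond gives this case: C10-C7 at the transition state of path 5, 2.08 Å, is shorter than C11-C9, 2.41 Å. At the transition state of path 5, C11-C9 is less advanced than C10-C7. The exo counterpart forms the same two bonds: C11-C9 at the transition state of path 6, 2.38 Å, is longer than C10-C7, 2.12 Å, and at the transition state of path 6, C11-C9 is less advanced than C10-C7.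

Where the new bonds are the same, what do the names endo and exo go with? For the pair with C11 on C9, the barrier in electronic energy above the separated molecules at ωB97M-V/def2-TZVP//B3LYP-D3(BJ)/def2-SVP in the gas phase on path 6, 17.4 kcal/mol, is higher than that on path 5, 14.3 kcal/mol. For the pair with C11 on C2, the barrier in electronic energy above the separated molecules at ωB97M-V/def2-TZVP//B3LYP-D3(BJ)/def2-SVP in the gas phase on path 3, 13.0 kcal/mol, is lower than that on path 4, 15.9 kcal/mol.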